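The forecaster thought first of a formyl group passing from oxygen to nitrogen within one molecule, with a ketene set free in the same step. The reactant `C=[C:1]([NH:9]N)[O:5][CH:4]=O` carries on C1 a methylene end, the hydrazino nitrogen N9 and the oxygen O5, and O5 bears the formyl carbon C4. The products are `C=[C:1]=[O:5]` and `N[NH:9][CH:4]=O`. In the drawn structures N9-C4 forms, C4-O5 breaks and N9-C1 breaks, while C1-O5 rises to a double bond. The reacting atoms C1, O5, C4 and N9 close a ring of four atoms at the transition state.

The forecaster reasoned that so tight a ring would be costly to reach. It reasoned that N9 would have to approach C4 roughly in the plane of the departing oxygen. To the forecaster, the shift of an acyl group between two atoms on the same carbon was poorly suited to a passage in which all bonds reorganise at once. The barrier was therefore expected to lie above that of an ordinary acyl substitution. Some relief was expected from the groups: the forecaster argued that the neighbouring nitrogen lone pair would make N9 a good nucleophile toward C4. The forecaster judged the amide of the product to be stabilised, and it thought that this would repay part of the cost of the ketene. The forecaster concluded that the two sides should come out close in energy, so the transition state should lie about midway. Both the breaking bond C4-O5 and the forming bond N9-C4 were expected to be stretched there.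

The geometry comes first. In the optimised structures the oxygen still holds the formyl carbon at the start, with C4-O5 at 1.36 Å at the reactant end of the path, and the new amide bond ends with N9-C4 at 1.37 Å at the product end of the path. Between these two ends lies the saddle point. There the calculation finds N9-C4 at 1.64 Å at the transition state. On this distance, the forecast of 1.65 Å for N9-C4 was 0.01 Å too long, which counts as a hit. The bond from the formyl carbon to oxygen is found as C4-O5 at 1.86 Å. The forecast of 1.85 Å for C4-O5 was 0.01 Å too short, which counts as a hit. The third bond of the ring, from nitrogen to C1, goes from N9-C1 at 1.39 Å at the reactant end of the path to N9-C1 at 1.50 Å at the transition state.

How far has each bond come in electronic terms? For what follows, the charges are IAO charges and the bond orders are of Wiberg's kind, in the IAO basis, at B3LYP-D3(BJ)/def2-SVP. The saddle point shows a bond order of 0.67 for N9-C4 at the transition state and a bond order of 0.39 for C4-O5. The remaining ring bonds carry a bond order of 0.86 for N9-C1 and a bond order of 1.27 for C1-O5. Expressed as progress, N9-C4 stands at 56% of its change in bond order, and C4-O5 stands at 62% of its change in bond order. For the nitrogen's old bond, N9-C1 stands at 24% of its change in bond order. As to the sequence, along the path C4-O5 and N9-C4 change together, and along the path N9-C1 lags behind N9-C4. The formyl transfer and the release of the ketene nevertheless belong to one event: the path has a single stage. Over the whole ring, the three forming and breaking bonds have made 47% of their change in bond order on average at the transition state. Concerning the place of the saddle point on the path, the blind forecast that the transition state would be central holds: the transition state is central.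

The charges describe the same passage atom by atom. The nitrogen goes from a charge of -0.28 e on N9 at the reactant end of the path to a charge of -0.08 e on N9 at the transition state. The oxygen goes from a charge of -0.32 e on O5 at the reactant end of the path to a charge of -0.48 e on O5 at the transition state.

The energies remain. For them, the level is ωB97M-V/def2-TZVP//B3LYP-D3(BJ)/def2-SVP in the gas phase and the energies are given in electronic energy, unless something else is named; a barrier is counted from the minimum at the reactant end of the path. The two ends of the path are linked by a reaction energy in electronic energy between the minima at the two ends of the path at ωB97M-V/def2-TZVP//B3LYP-D3(BJ)/def2-SVP in the gas phase that comes to 1.0 kcal/mol. The climb to the four-membered ring is computed as a 28.3 kcal/mol barrier in electronic energy above the minimum at the reactant end of the path at ωB97M-V/def2-TZVP//B3LYP-D3(BJ)/def2-SVP in the gas phase. The blind forecast of 40.0 kcal/mol for the barrier in electronic energy above the minimum at the reactant end of the path at ωB97M-V/def2-TZVP//B3LYP-D3(BJ)/def2-SVP in the gas phase was 11.7 kcal/mol too high.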